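How high is the barrier for joining `C[c:10]1[n:4][n:9][cH:3][n:5][n:6]1` to `O=C/[CH:7]=[CH:11]/C(F)(F)F` to give `C[C@]12N=N[C@H](N=N1)[C@@H](C=O)[C@@H]2C(F)(F)F`, and how far does that number differ from level to level?

The ring of `C[c:10]1[n:4][n:9][cH:3][n:5][n:6]1` has six atoms, four nitrogens and two carbons: C10 carries a methyl group and C3 carries a hydrogen. On the double bond of `O=C/[CH:7]=[CH:11]/C(F)(F)F`, C7 carries a formyl group and C11 carries a trifluoromethyl group. Comparing the product with these two molecules, C10-C11 forms and C3-C7 forms, so the carbon with the methyl group becomes bonded to the carbon with the trifluoromethyl group, and the carbon with the hydrogen becomes bonded to the carbon with the formyl group. In the same step, C11-C7 drops to a single bond. C10-N4, C10-N6, N5-C3 and N9-C3 each drop to a single bond. N4-N9 and N6-N5 each rise to a double bond.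

The saddle point of this step and the minima on both sides were optimised at B3LYP-D3(BJ)/def2-SVP. The two levels ωB97X-D/def2-SVP and ωB97X-D/6-311+G(d,p) are single points on those geometries. Two things are open. What does going from the geometry's own level to each single-point level do to the barrier? And what barrier and what reaction energy does each level give?

The level is B3LYP-D3(BJ)/def2-SVP in the gas phase and the energies are given in electronic energy, unless something else is named; a barrier is counted from the separated molecules. Take the level that keeps the basis set of the geometry: in electronic energy in the gas phase, the change from B3LYP-D3(BJ)/def2-SVP to ωB97X-D/def2-SVP//B3LYP-D3(BJ)/def2-SVP raises the barrier, counted from the separated molecules, by 3.0 kcal/mol. Now the level with the other basis set: in electronic energy in the gas phase, the change from B3LYP-D3(BJ)/def2-SVP to ωB97X-D/6-311+G(d,p)//B3LYP-D3(BJ)/def2-SVP raises the barrier, counted from the separated molecules, by 5.2 kcal/mol.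

The barriers themselves come next, in the same order of levels, beginning with the geometry's own. The calculation gives a 13.6 kcal/mol barrier in electronic energy above the separated molecules at B3LYP-D3(BJ)/def2-SVP in the gas phase. The single point on the geometry's basis set yields a 16.6 kcal/mol barrier in electronic energy above the separated molecules at ωB97X-D/def2-SVP//B3LYP-D3(BJ)/def2-SVP in the gas phase. The single point with the other basis set yields an 18.8 kcal/mol barrier in electronic energy above the separated molecules at ωB97X-D/6-311+G(d,p)//B3LYP-D3(BJ)/def2-SVP in the gas phase.

The two sides of the step remain. From the two reactants to `C[C@]12N=N[C@H](N=N1)[C@@H](C=O)[C@@H]2C(F)(F)F`, the optimised structures have a -19.8 kcal/mol reaction energy in electronic energy between the separate, relaxed molecules of the two sides at B3LYP-D3(BJ)/def2-SVP in the gas phase. On those geometries, the level with the geometry's basis set has a -25.3 kcal/mol reaction energy in electronic energy between the separate, relaxed molecules of the two sides at ωB97X-D/def2-SVP//B3LYP-D3(BJ)/def2-SVP in the gas phase. On the same geometries, the level with the other basis set returns a -21.5 kcal/mol reaction energy in electronic energy between the separate, relaxed molecules of the two sides at ωB97X-D/6-311+G(d,p)//B3LYP-D3(BJ)/def2-SVP in the gas phase.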